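The reactant `C[Si](C)(C)[C:5](=[CH2:1])[CH2:3][O:9][S@@:8](C)=O` carries a trimethylsilyl group on C5, an alkene carbon that also bears the two methylene carbons C1 and C3. The product is `C[Si](C)(C)[C:5]([CH2:1][S@:8](C)(=O)=[O:9])=[CH2:3]`. As drawn, from left to right, this step is a [2,3] rearrangement of an allyl sulfinate to an allyl sulfone. In the reactant, C1 is the terminal methylene end of the double bond to C5, and C3 is a saturated methylene carbon bonded to O9. O9 bridges C3 and the sulfur S8, which has three bonded neighbours: O9, a methyl carbon and a further oxygen, drawn with a double bond. On the product side, C1-S8 is the new bond, joining the alkene terminus of the reactant to sulfur, and C3-O9 is gone. C5-C3 rises to a double bond, with C3 as the terminal methylene carbon of the product. C1-C5 drops to a single bond, with C1 as a saturated methylene carbon between C5 and S8. O9-S8 rises to a double bond, and O9 is a terminal oxygen in the product. S8 has four bonded neighbours there: C1, the methyl carbon and two doubly bonded oxygens. One set of geometries, optimised at B3LYP-D3(BJ)/def2-SVP, serves both levels; each reaction energy is taken between the reactant and the product, each at its lowest located minimum; all energies are electronic energies in the gas phase. At B3LYP-D3(BJ)/def2-SVP this step's reaction energy is 2.0 kcal/mol; at B3LYP-D3(BJ)/def2-TZVP it is -12.7 kcal/mol; that is a shift of -14.7 kcal/mol; the two levels give the reaction energy opposite signs. Over 97 counted steps of this class, the shift has a median of -14.5 kcal/mol, eight of ten from -15.4 kcal/mol to -13.2 kcal/mol; this step, one of those counted, lies inside that span. For a further step in this class, the class's rule gives its reaction energy at B3LYP-D3(BJ)/def2-TZVP as the one at B3LYP-D3(BJ)/def2-SVP less 14.5 kcal/mol, usually to within 1.3 kcal/mol, that span's farthest reach from its median; the margin is on the shift between the two levels alone, not on how accurate either level is. On this step: 2.0 kcal/mol less 14.5 kcal/mol gives -12.5 kcal/mol; at B3LYP-D3(BJ)/def2-TZVP the calculation gives -12.7 kcal/mol, 0.2 kcal/mol away, inside the margin.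

How often such an estimate holds was counted on some computed cases of the class; for further cases it may hold less often.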